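Start with what sits on the reacting atoms. In the azide `COc1ccc([N:8]=[N+:4]=[N-:2])cc1`, N8 carries the ring with the methoxy group at its opposite end, N4 is the middle nitrogen and N2 is the free terminus. In the three-membered ring of `C[C:9]1=[CH:6]C1`, C9 bears a methyl group and C6 bears only a hydrogen. Two bonds form, N8-C9 and N2-C6, and the result is `COc1ccc([N:8]2[N:4]=[N:2][C@H:6]3C[C@:9]32C)cc1`, in which C9 has become a carbon with four non-hydrogen neighbours next to the aryl-bearing nitrogen. The reacting atoms form a ring of five atoms at the transition state.

The forecaster reasoned that the small ring around the double bond would govern the barrier. It reasoned that turning C9 and C6 into saturated carbons should relieve the ring, so that the saddle point should be reached cheaply compared with an ordinary alkene. The forecaster thought the methyl group's two effects would roughly cancel, and it thought the methoxy group would help the azide slightly. For the reaction energy it reasoned that trading two pi bonds for two sigma bonds should already release energy, that relieving strain in the small ring should add to this, and that the fused product would keep some penalty of its own.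

A convention is needed before any energy: unless something else is named, an energy here is an electronic energy at ωB97M-V/def2-TZVP on geometries from B3LYP-D3(BJ)/def2-SVP in the gas phase, and a barrier is counted from the separated molecules. For this saddle point the calculation gives a barrier in electronic energy above the separated molecules at ωB97M-V/def2-TZVP//B3LYP-D3(BJ)/def2-SVP in the gas phase that comes to 14.4 kcal/mol. On the height of the climb, the blind forecast of 12.0 kcal/mol for the barrier in electronic energy above the separated molecules at ωB97M-V/def2-TZVP//B3LYP-D3(BJ)/def2-SVP in the gas phase was 2.4 kcal/mol too low. The blind forecast of -52.0 kcal/mol for the reaction energy in electronic energy between the separate, relaxed molecules of the two sides at ωB97M-V/def2-TZVP//B3LYP-D3(BJ)/def2-SVP in the gas phase was 2.1 kcal/mol too high.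

That figure is one of several that belong to the same saddle point. With the vibrations at rest counted in, going from electronic energy to electronic energy with zero-point energy at B3LYP-D3(BJ)/def2-SVP in the gas phase moves the barrier, counted from the separated molecules, by 0.9 kcal/mol, which counts as about the same. The enthalpy of activation is the difference in heat content between the transition state and the starting molecules, thermal energy included. Here going from electronic energy to enthalpy at B3LYP-D3(BJ)/def2-SVP in the gas phase moves the barrier, counted from the separated molecules, by 0.3 kcal/mol, which counts as about the same. The free energy is another matter: going from electronic energy to free energy (harmonic, 1 atm) at B3LYP-D3(BJ)/def2-SVP in the gas phase raises the barrier, counted from the separated molecules, by 13.4 kcal/mol. What a chemist then reads is a barrier in free energy (harmonic, 1 atm) above the separated molecules at ωB97M-V/def2-TZVP//B3LYP-D3(BJ)/def2-SVP in the gas phase that comes to 27.8 kcal/mol. Treating the softest vibrations differently leads to a barrier in free energy (low modes after Grimme, 1 atm) above the separated molecules at ωB97M-V/def2-TZVP//B3LYP-D3(BJ)/def2-SVP in the gas phase that comes to 28.6 kcal/mol. Changing the standard state as well leaves a barrier in free energy (low modes after Grimme, 1 M) above the separated molecules at ωB97M-V/def2-TZVP//B3LYP-D3(BJ)/def2-SVP in the gas phase that comes to 26.7 kcal/mol.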